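The question: how does the reaction `C[C-:8](C)[NH+:6]=[CH2:1].C[CH2:5]O>>C[C:8](C)([NH:6][CH3:1])[CH:5](C)O` run along its path, bond by bond, and how high is its barrier?

Start at the reactant end of the path, where every bond stands as drawn on the left. In the first species, C1 is a methylene end doubly bonded to N6. N6 bears a hydrogen and the positive charge, and it is singly bonded to C8. C8 carries two methyl groups and the negative charge. In the second species, C5 bears a methyl group, a hydroxyl group, a plain hydrogen and H5, the hydrogen that matters here.

Now read the right-hand side against the left. C8 carries its two methyl groups, N6 and C5. C5 keeps its methyl group and its hydroxyl group. C1 has taken up H5 and has become a methyl group on N6, which keeps its own hydrogen. The product as drawn carries no formal charges. Two bonds form, C8-C5 and C1-H5, and one breaks, C5-H5. C1-N6 drops to a single bond. The ring of the transition state has five atoms: C8, N6, C1, H5 and C5.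

Three things are open. How high is the barrier? Where on the path does the transition state lie? And do the bonds change together or one after the other?

What follows is electronic energy at B3LYP-D3(BJ)/def2-SVP in the gas phase wherever nothing else is named, with each barrier counted from the complex of the two partners. For the changing bonds, the bond orders are of Wiberg's kind, in the IAO basis.

For the climb to the transition state, the calculation finds a barrier of 36.6 kcal/mol in electronic energy above the complex of the two partners at B3LYP-D3(BJ)/def2-SVP in the gas phase. Right beside it stands a barrier of 39.5 kcal/mol in electronic energy above the complex of the two partners at ωB97M-V/def2-TZVP//B3LYP-D3(BJ)/def2-SVP in the gas phase.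

On the question of its place, the transition state lies at 21% of the stretch of the path in which the bonds change. Judged by how far the bond changes have come, the transition state is central.

How do the two bonds at H5 stand against C8-C5 at that point? At the transition state, C1-H5 is further along than C8-C5, and at the transition state, C8-C5 is less advanced than C5-H5.

Next, look at H5, which has to leave C5 for C1, and at the pair C8 and C5, which has to end up bonded. In the calculation, at 26% of the stretch of the path in which the bonds change the electronic energy at B3LYP-D3(BJ)/def2-SVP in the gas phase is 35.4 kcal/mol above the complex of the two partners, with C8-C5 at 2.79 Å (bond order 0.40), C1-H5 at 1.16 Å (0.76), C5-H5 at 1.74 Å (0.19).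

Now the order of the bonds at H5. Along the path C1-H5 and C5-H5 change together. Each of them has its mark on the path: C1-H5 is half changed at 19% of the stretch of the path in which the bonds change, and C5-H5 is half changed at 19% of that stretch. The bond that joins the two carbons has its own mark: C8-C5 is half changed at 34% of that stretch.

What remains to look at is the distance from C8 to C5 and the state of the two bonds at H5. On the path, at 99% of the stretch of the path in which the bonds change the electronic energy at B3LYP-D3(BJ)/def2-SVP in the gas phase is 5.7 kcal/mol below the complex of the two partners, with C8-C5 at 1.98 Å (bond order 0.79), C1-H5 at 1.10 Å (0.95), C5-H5 at 2.60 Å (0.01).

At 99% of that stretch the path is not yet at its end: the energy there lies 33.1 kcal/mol above the minimum at the product end of the path. The calculation gives a reaction energy in electronic energy between the minima at the two ends of the path at B3LYP-D3(BJ)/def2-SVP in the gas phase that comes to -38.8 kcal/mol. With the geometries unchanged, a better level, ωB97M-V/def2-TZVP, gives this step a reaction energy of -47.3 kcal/mol.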